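Bonds to make and bonds to break, straight from the drawing: `[BH3-:5][NH3+:7].COC/[CH:2]=[N:9]/c1ccccc1>>[BH2:5][NH2:7].COC[CH2:2][NH:9]c1ccccc1`. The step drawn here, read from left to right, is a transfer of two hydrogens from an amine borane to an imine. New on the product side: H7-N9 and H5-C2. Gone: H7-N7 and B5-H5. Left side, the amine borane `[BH3-:5][NH3+:7]`: B5 carries three hydrogens, H5 among them, and a formal negative charge; N7 carries three hydrogens, H7 among them, and a formal positive charge; B5 and N7 are bonded to each other. Next to it stands the imine `COC/[CH:2]=[N:9]/c1ccccc1`. C2 is double-bonded to N9 and carries one hydrogen and a methoxymethyl group; N9 carries a phenyl ring and no hydrogen. Right side, `[BH2:5][NH2:7]` is what remains of the amine borane: B5 with two hydrogens, N7 with two hydrogens, both atoms free of formal charge. The other product, `COC[CH2:2][NH:9]c1ccccc1`, is an amine. H7 passes from N7 to N9, which now carries the former H7, the phenyl ring and C2. H5 passes from B5 to C2, which now carries the former H5, its original hydrogen and the methoxymethyl group. C2-N9 drops to a single bond. All energies are electronic energies in the gas phase; both levels are run on one set of geometries, from B3LYP-D3(BJ)/def2-SVP; each reaction energy is taken between the separate, relaxed molecules of the two sides. The reaction energy of this step is -33.8 kcal/mol at B3LYP-D3(BJ)/def2-SVP, -32.1 kcal/mol at B3LYP-D3(BJ)/def2-TZVP: a shift of +1.7 kcal/mol. Among the 127 steps counted for this class, the shift has a median of +1.1 kcal/mol, eight of ten from +0.5 kcal/mol to +1.8 kcal/mol; among those counted, this step lies inside that span. With a further step of this class in hand, its reaction energy at B3LYP-D3(BJ)/def2-SVP plus 1.1 kcal/mol stands for the one at B3LYP-D3(BJ)/def2-TZVP, usually to within 0.7 kcal/mol, that span's farthest reach from its median; it is the shift's spread that the margin measures: how near either level comes to the true value is another matter. Applied to this step, the rule turns -33.8 kcal/mol into -32.7 kcal/mol (plus 1.1 kcal/mol); the calculation at B3LYP-D3(BJ)/def2-TZVP has -32.1 kcal/mol, 0.6 kcal/mol away, inside the margin.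

How often such an estimate holds was counted on some computed cases of the class; for further cases it may hold less often.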